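`CC(=O)[C:7]#[N+:8][O-:4].CC(C)[C:6]#[C:1]C`

The ring of atoms in which the bonds change has five members, C7, N8 and O4 from one molecule and C6 and C1 from the other, in `CC(=O)[C:7]#[N+:8][O-:4].CC(C)[C:6]#[C:1]C>>CC(=O)[c:7]1[n:8][o:4][c:6](C(C)C)[c:1]1C`. As drawn, from left to right, this step is a 1,3-dipolar cycloaddition of a nitrile oxide to an alkyne. On the left, `CC(=O)[C:7]#[N+:8][O-:4]` is the nitrile oxide: C7 carries an acetyl group and is triple-bonded to N8, which has the formal positive charge, and O4, at the end of the chain, has the formal negative charge. Its partner `C[C:1]#[C:6]C(C)C` is the alkyne, with a methyl group on C1 and an isopropyl group on C6 at the two ends of the C1-C6 triple bond. On the right stands one molecule, `CC(=O)[c:7]1[n:8][o:4][c:6](C(C)C)[c:1]1C`, an isoxazole, and the formal charges on N8 and O4 are gone. Note to self: two bonds are new, C7-C1 and O4-C6, and no drawn bond is gone outright. C7 joins the methyl-bearing end of the alkyne, and O4 joins the isopropyl-bearing end. With the ring written in alternating bonds, C7-N8 is a double bond where it was triple, and C1-C6 is a double bond where it was triple. Throughout this class two molecules become one; both reaction energies are taken between the separate, relaxed molecules of the two sides, the reactant side's energy being taken off the product side's; the geometries, the harmonic frequencies and the energies all come from one level, B3LYP-D3(BJ)/def2-SVP in the gas phase. A correction of +4.5 kcal/mol leads from this step's reaction energy of -84.1 kcal/mol in electronic energy to -79.6 kcal/mol with zero-point energy. Joining two molecules into one turns part of their free motion into vibrations; each vibration holds zero-point energy even at absolute zero, and the product side carries more of that energy. Leaving the class aside and counting all 22,029 computed steps in which two molecules become one, none larger than 28 non-hydrogen atoms, +4.5 kcal/mol is the median correction, and from +3.4 kcal/mol to +5.6 kcal/mol lie four in five; without a class to go by, the estimate is the electronic reaction energy plus 4.5 kcal/mol, give or take 1.1 kcal/mol. That count is mostly of cycloadditions, though, and a whole class of any kind can lie outside its margin. In this class by itself 231 steps are counted: a median correction of +4.7 kcal/mol, with four in five from +3.9 kcal/mol to +5.1 kcal/mol; the step told here stands inside that range. With the class known, add 4.7 kcal/mol to a further step's electronic reaction energy to get the one with zero-point energy, with a margin of 0.8 kcal/mol, that range's farthest reach from its median; the two margins come from how far the corrections scatter; the error of the level itself is in neither. On this step the rule by the count of molecules gives -79.6 kcal/mol, which is the computed value to the tenth. By the class's median, -84.1 kcal/mol plus 4.7 kcal/mol, the estimate for this step is -79.4 kcal/mol: a gap of 0.2 kcal/mol to the computed -79.6 kcal/mol, inside the class's margin of 0.8 kcal/mol; of the two the rule by the count of molecules lands nearer.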